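Notes for later, on this step: `COC(=O)[c:2]1nc[cH:9][n:5][n:6]1.C[C:1]#[CH:4]>>COC(=O)[c:2]1nc[cH:9][cH:4][c:1]1C.[N:5]#[N:6]`.

The forecaster thought that the ring with its three nitrogens and its ester group would be strongly short of electrons. It reasoned that the ring should react through its low-lying empty orbital, and that the alkyne should react through its filled one. The forecaster reasoned that the methyl group on C1 would push electron density onto C4, and that C4 would be the more nucleophilic end. It expected C9-C4 to be clearly more developed than C2-C1 at the transition state. The forecaster thought that the meeting of the methyl-bearing and ester-bearing carbons would also delay closure of C2-C1.

On the height of the barrier, the forecaster argued that an alkyne would be a poorer dienophile than an alkene because its linear geometry would have to bend. It thought that a single methyl group would give only mild activation. The forecaster judged that the ester group on the ring would bring the barrier down from there. The forecaster reasoned that the loss of dinitrogen would make the step strongly downhill, and that the transition state should therefore lie on the reactant side. It expected the two breaking carbon-nitrogen bonds to stay essentially intact and the forming bonds to be long, so the transition state should be early.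

Back to what is drawn. Partner A is `COC(=O)[c:2]1nc[cH:9][n:5][n:6]1`, which bears C2, N5, N6 and C9, and partner B is `[CH:4]#[C:1]C`, which bears C1 and C4. The ester group sits on C2 and the methyl group on C1. C2-C1 and C9-C4 form, while C2-N6 and N5-C9 break.

As drawn, from left to right, this step is a Diels-Alder reaction of a triazine or pyridazine with an alkyne in which dinitrogen leaves in the same kinetic step.

From the saddle point the path followed at this level leads down to the aromatic ring and N2 and passes the bicyclic adduct's geometry without stopping at a minimum.

Now the calculation, starting from the geometry of the new carbon-carbon bonds. The saddle point shows a C2-C1 distance of 2.38 Å at the transition state. The forecast of 2.50 Å for C2-C1 came out 0.12 Å too long, which counts as a hit. The other new bond comes in with a C9-C4 distance of 2.03 Å. The forecast of 2.20 Å for C9-C4 came out 0.17 Å too long. The two new bonds end as a C2-C1 distance of 1.42 Å at the product end of the path and a C9-C4 distance of 1.39 Å.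

On the breaking side, the ring starts from a C2-N6 distance of 1.34 Å at the reactant end of the path and an N5-C9 distance of 1.33 Å. The saddle point shows a C2-N6 distance of 1.38 Å at the transition state and an N5-C9 distance of 1.39 Å.

Distances alone are a rough guide to how far each bond has come, and bond orders are the next thing to look at. Charges are IAO charges and bond orders are Wiberg bond orders in the IAO basis, at B3LYP-D3(BJ)/def2-SVP. The bond order of C2-C1 at the transition state, 0.26, is smaller than that of C9-C4, 0.42, and the bond order of C2-N6 at the transition state, 1.24, and that of N5-C9, 1.22, are about the same. The two links that stay in place have an N6-N5 bond order of 1.63 at the transition state and a C1-C4 bond order of 2.43.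

As shares of the whole change, C2-C1 stands at 19% of its change in bond order, and C9-C4 stands at 29% of its change in bond order. On the breaking side, C2-N6 stands at 14% of its change in bond order, and N5-C9 stands at 18% of its change in bond order. The four forming and breaking bonds have made 20% of their change in bond order on average. The blind forecast that the transition state would be early holds: the transition state is early. The step also comes with a synchronicity of 0.85 at the transition state. The path runs in two stages through a single transition state, with no minimum between them. Along the path C2-N6 lags behind C9-C4, and along the path N5-C9 and C2-N6 change together.

Energies come last. Energies are given in enthalpy at ωB97M-V/def2-TZVP//B3LYP-D3(BJ)/def2-SVP in the gas phase, unless something else is named, and a barrier is counted from the separated molecules. Across the whole step the calculation finds a reaction energy of -101.7 kcal/mol in enthalpy between the separate, relaxed molecules of the two sides at ωB97M-V/def2-TZVP//B3LYP-D3(BJ)/def2-SVP in the gas phase. The saddle point itself comes with a 22.5 kcal/mol barrier in enthalpy above the separated molecules at ωB97M-V/def2-TZVP//B3LYP-D3(BJ)/def2-SVP in the gas phase. The blind forecast of 24.0 kcal/mol for the barrier in enthalpy above the separated molecules at ωB97M-V/def2-TZVP//B3LYP-D3(BJ)/def2-SVP in the gas phase came out 1.5 kcal/mol too high, which counts as a hit.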